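`C/C(OC(C)C)=[C:8]1/[CH2:1][C:9](=O)[O:7]1`

The bonds at stake are C1-C8, C9-O7, C1-C9 and O7-C8 in the reaction `C/C(OC(C)C)=[C:8]1/[CH2:1][C:9](=O)[O:7]1>>CC(OC(C)C)=[C:8]=[O:7].O=[C:9]=[CH2:1]`. As drawn, from left to right, this step is a [2+2] cycloreversion of a 4-alkylidene beta-lactone to two ketenes. The reactant `C/C(OC(C)C)=[C:8]1/[CH2:1][C:9](=O)[O:7]1` contains a four-membered ring whose atoms run in sequence from C8 through the methylene carbon C1 and the carbonyl carbon C9 to the ring oxygen O7, which closes back onto C8. Beyond its two ring bonds, C9 carries an exocyclic carbonyl oxygen, and O7 is the ester oxygen of this cyclic ester. C1 bears two hydrogens and no other substituent. C8 bears no hydrogen: it is bonded to C1 and O7 in the ring and, by a double bond, to a carbon outside the ring. That alkene carbon bears a methyl group and an isopropoxy group. The two bonds that have to break, C1-C8 and C9-O7, lie on opposite edges of the ring and share no atom. C1-C8 breaks and C9-O7 breaks, so the ring opens into two separate molecules. No bond forms between atoms that were unbonded in the reactant. C1-C9 rises to a double bond, and O7-C8 rises to a double bond. In `CC(=[C:8]=[O:7])OC(C)C`, C8 now bears O7 as its ketene oxygen and keeps its double bond to the carbon with the methyl and isopropoxy groups. In `[CH2:1]=[C:9]=O`, C9 keeps its carbonyl oxygen and now bears C1 as a methylene end. Counted from the reactant at its lowest located minimum: electronic energies, gas phase, geometries from B3LYP-D3(BJ)/def2-SVP throughout. This step's barrier is 50.0 kcal/mol at B3LYP/def2-SVP and 48.0 kcal/mol at B3LYP-D3(BJ)/def2-SVP: it moves by -2.0 kcal/mol. Among the 42 steps of its class computed alike the median move is -1.3 kcal/mol; between -1.9 kcal/mol and -1.0 kcal/mol lie eight of ten: this step lies under the lower end of that span. For a next step of this class computed alike: add the class's median to the barrier at B3LYP/def2-SVP and allow for 0.6 kcal/mol: in eight of ten or more of these steps the sum lay that near the barrier at B3LYP-D3(BJ)/def2-SVP. For this step the sum is 48.7 kcal/mol and the barrier at B3LYP-D3(BJ)/def2-SVP 48.0 kcal/mol: 0.7 kcal/mol apart, outside the allowance; with nothing added the two barriers lie 2.0 kcal/mol apart; this step is itself among the 42 steps counted.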